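`C[C@H:9]1[CH:2]=[C:5](C=O)[CH2:3][C:8]1=[O:7]>>C/[CH:9]=[CH:2]/[C:5](C=O)=[CH2:3].[C-:8]#[O+:7]`

`C[C@@H:9]1[CH:2]=[C:5](c2ccc(F)cc2)[CH2:3][C:8]1=[O:7]>>C/[CH:9]=[CH:2]/[C:5](c1ccc(F)cc1)=[CH2:3].[C-:8]#[O+:7]`

As drawn, from left to right, either reaction is a cheletropic loss of carbon monoxide from a cyclic ketone to a diene.

Same in both: the ring skeleton and what happens to it. Each reactant is a five-membered cyclic ketone with one carbon-carbon double bond in the ring and a methyl group on a ring carbon. Going round the ring: C8, the carbonyl carbon with O7, is bonded to C9 and C3; C9 carries the methyl and is bonded to C2; C2 is double-bonded to C5; C5 is bonded to C3, a methylene. Bonds that break, in the formyl member and the 4-fluorophenyl member alike: C9-C8 and C3-C8. No new connection between atoms forms. C9-C2 rises to a double bond, C5-C3 rises to a double bond, C8-O7 rises to a triple bond, and C2-C5 drops to a single bond. C8 leaves with O7 as carbon monoxide. The other product is an open-chain diene with the methyl on C9 and a methylene end at C3. The one change is the group on C5: a formyl group in the formyl member, a 4-fluorophenyl group in the 4-fluorophenyl member. C5 is at neither end of a breaking bond; it is next to C3, which loses its bond to C8. The group stays on C5 in the diene.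

The geometries come from B3LYP-D3(BJ)/def2-SVP for both kinds of energy, the harmonic frequencies from the same level; two barriers that lie 1.0 kcal/mol or less apart count as too close to call; both members' barriers are counted from the reactant at its lowest located minimum; the numbers compared are barriers at B3LYP-D3(BJ)/def2-SVP in the gas phase; a free energy here means 298.15 K and an ideal gas at 1 atm for every molecule.

The barriers in electronic energy are 49.6 kcal/mol for the formyl member and 53.1 kcal/mol for the 4-fluorophenyl member: the two lie 3.5 kcal/mol apart, and the formyl member has the lower barrier.

In free energy one finds a barrier of 46.1 kcal/mol for the formyl member and of 49.9 kcal/mol for the 4-fluorophenyl member: the formyl member has the lower one, by 3.8 kcal/mol.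

From electronic energy to free energy the formyl member's barrier moves by -3.5 kcal/mol and the 4-fluorophenyl member's by -3.2 kcal/mol; the gap between the two, counted as the 4-fluorophenyl member's barrier less the formyl member's, changes from +3.5 kcal/mol to +3.8 kcal/mol, by 0.3 kcal/mol.

Among 320 counted pairs that 264 reactions of the class form, the sizes of the moves have these medians: 3.0 kcal/mol for a barrier, 0.3 kcal/mol for a gap; for eight of ten gaps the move is 0.8 kcal/mol or less; 131 of the pairs have a gap that is called in electronic energy: in free energy the order is kept in 111 of these, turned round in none and too close to call in 20; this pair is one of those counted.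

With a further pair of the class in view, carry the gap over from electronic energy to free energy unchanged and allow 0.8 kcal/mol, which covers eight cases of ten; against a gap's 0.3 kcal/mol, a barrier's own median move is 3.0 kcal/mol: twice as much or more; these numbers leave aside how near the harmonic treatment comes to the truth.

This pair's own move of the gap, 0.3 kcal/mol, lies within the 0.8 kcal/mol of eight in ten; the order of the two holds, with the formyl member the lower in electronic energy as in free energy.

How often such an estimate holds was counted on some computed cases of the class; for further cases it may hold less often.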